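Let us take this case from the forecaster's seat. What could the forecaster see? Only the drawn structures, the list of bonds that change, and what was asked. No number of the calculation was on view. The starting molecule is `N[CH:6]([CH:2]=[O:9])[CH:7](N)[CH3:5]`, and it falls apart into `N/[CH:6]=[CH:2]\[OH:9]` and `N[CH:7]=[CH2:5]`.

Read the labels with me. C5 is the methyl carbon, and H5 is one of its hydrogens. C5 is bonded to C7, which bears an amino group. C7 is bonded to C6, which bears the other amino group and the aldehyde carbon C2. O9 is the carbonyl oxygen on C2. Count around: H5, C5, C7, C6, C2, O9. That makes a ring of six atoms, so the hydrogen can pass from one end of the chain to the other. What must happen on paper? O9-H5 forms. C5-H5 breaks. C6-C7 breaks, and with it the molecule splits in two. C7-C5 rises to a double bond. C6-C2 rises to a double bond. C2-O9 drops to a single bond.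

How did the forecast run from there? The forecaster pictured all of this as one motion in which the hydrogen transfer would run ahead and the carbon-carbon cleavage would come behind. The forecaster reasoned that C7 should take on some positive character as the hydrogen departs, and that the nitrogen on C7 should steady it. The forecaster thought that the amino group on C6 would end up conjugated with the new enol double bond, and that this should ease the later part of the path. The forecaster concluded that the two amino groups should pull the barrier down, but it expected a demanding thermal step all the same, since a carbon-hydrogen bond and a carbon-carbon bond would both have to break. On geometry, the forecaster expected C5-H5 to be stretched yet still unbroken at the saddle point. It expected C6-C7 to be elongated beyond a single bond, but held back, since the cleavage should trail the hydrogen transfer. With the bond changes under way and incomplete, the forecaster judged that the transition state would sit in the middle of the path.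

Now to the calculation, and geometry comes before energy. Where do the two breaking bonds start? The calculation gives C5-H5 at 1.10 Å at the reactant end of the path and C6-C7 at 1.57 Å. And at the saddle point? There it finds lengths of 1.41 Å for O9-H5 and 1.25 Å for C5-H5 and 2.96 Å for C6-C7 at the transition state.

How far has each bond come? A word on the measures: charges are IAO charges and bond orders are Wiberg bond orders in the IAO basis, at B3LYP-D3(BJ)/def2-SVP. By these measures, C6-C7 stands at 87% of its change in bond order at the transition state, while C5-H5 stands at 41% of its change in bond order. For the new bond to oxygen, O9-H5 stands at 36% of its change in bond order. As for the sequence, along the path C6-C7 changes before C5-H5, and along the path C5-H5 and O9-H5 change together. So the forecaster's guess that the hydrogen transfer would run ahead of the carbon-carbon cleavage does not hold. The calculation also finds that the path has a single stage, with a synchronicity of 0.71 at the transition state.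

What about the charges on the atoms the forecaster talked about? For the carbon next to the methyl group the calculation gives 0.02 e on C7 at the reactant end of the path and then 0.07 e on C7 at the transition state. The oxygen carries -0.55 e on O9.

Now you need an energy, and a convention for it: energies are given in electronic energy at ωB97M-V/def2-TZVP//B3LYP-D3(BJ)/def2-SVP in the gas phase, unless something else is named, and a barrier is counted from the minimum at the reactant end of the path. How high is the climb? The calculation gives a barrier of 46.6 kcal/mol in electronic energy above the minimum at the reactant end of the path at ωB97M-V/def2-TZVP//B3LYP-D3(BJ)/def2-SVP in the gas phase. Across the whole step it gives a reaction energy of 21.7 kcal/mol in electronic energy between the minima at the two ends of the path at ωB97M-V/def2-TZVP//B3LYP-D3(BJ)/def2-SVP in the gas phase.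

That leaves the guesses, one at a time. On the height of the climb, the blind forecast of 38.0 kcal/mol for the barrier in electronic energy above the minimum at the reactant end of the path at ωB97M-V/def2-TZVP//B3LYP-D3(BJ)/def2-SVP in the gas phase came out 8.6 kcal/mol too low. On the bond from the methyl carbon to the moving hydrogen, the blind forecast of 1.38 Å for C5-H5 at the transition state came out 0.13 Å too long, which counts as a hit. On the bond between the two amino-bearing carbons, the forecast of 2.10 Å for C6-C7 came out 0.86 Å too short. On where the saddle point sits, the blind forecast that the transition state would be central holds: the transition state is central.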